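`C[C:4]1=[CH:5][CH2:2][S:3](=O)(=O)[CH2:10][CH:1]=[C:9]1C#N>>C/[C:4]([CH:5]=[CH2:2])=[C:9](\C#N)[CH:1]=[CH2:10].O=[S:3]=O`

`C[C:4]1=[CH:5][CH2:2][S:3](=O)(=O)[CH2:10][CH:1]=[C:9]1C1OCCO1>>C/[C:4]([CH:5]=[CH2:2])=[C:9](\C1OCCO1)[CH:1]=[CH2:10].O=[S:3]=O`

As drawn, from left to right, either reaction is a cheletropic loss of sulfur dioxide from a 2,7-dihydrothiepine 1,1-dioxide to a hexa-1,3,5-triene whose middle double bond is cis along the chain.

Swap one group on C9 and you go from one structure to the other: the cyano member has a cyano group there, and the 1,3-dioxolan-2-yl member has a 1,3-dioxolan-2-yl group, a five-membered ring with two oxygens, tied to C9 through the carbon between them. Each starting material is a seven-membered ring holding a sulfur that carries two oxygens, and the ring has two double bonds. Walk round the ring from the sulfur. S3 is bonded to the methylene carbons C2 and C10. C2 is bonded to C5, and C10 to C1. C5 is double-bonded to C4, and C1 to C9. C4 carries a methyl group and is joined to C9, which closes the ring. In both reactions C2-S3 and C10-S3 break. C2-C5 rises to a double bond, and so do C1-C10 and C4-C9. C5-C4 drops to a single bond, and so does C9-C1. C9 holds no bond to S3: it is an end of C4-C9 and of C9-C1, it is next to C1, and it lies two bonds from C10. The products are sulfur dioxide, which holds S3, and a six-carbon triene running from C2 through C5, C4, C9 and C1 to C10, with the methyl group on C4 and the cyano or 1,3-dioxolan-2-yl group still on C9.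

The level and the medium stay the same throughout: B3LYP-D3(BJ)/def2-SVP, in the gas phase; the geometries come from B3LYP-D3(BJ)/def2-SVP for both kinds of energy, the harmonic frequencies from the same level; for either member a barrier is the height above the reactant at its lowest located minimum; no lower barrier is named where the two lie within 1.0 kcal/mol; to get the zero-point-corrected energy, the harmonic vibrations' zero-point energy is added to the electronic energy. In electronic energy, the cyano member has a barrier of 21.3 kcal/mol and the 1,3-dioxolan-2-yl member one of 23.9 kcal/mol: the cyano member has the lower barrier, by 2.6 kcal/mol. The barriers in the zero-point-corrected energy are 18.3 kcal/mol for the cyano member and 20.9 kcal/mol for the 1,3-dioxolan-2-yl member; the cyano member's is the lower by 2.6 kcal/mol. From electronic energy to the zero-point-corrected energy the cyano member's barrier moves by -3.0 kcal/mol and the 1,3-dioxolan-2-yl member's by -3.0 kcal/mol; the gap, the 1,3-dioxolan-2-yl member's barrier less the cyano member's, stays at +2.6 kcal/mol: unchanged to the tenth. Among 128 counted pairs that 92 reactions of the class form, the same change of the kind of energy moves a barrier by 2.8 kcal/mol in the median and a pair's gap by 0.1 kcal/mol, sizes without sign; eight of ten gaps move by 0.2 kcal/mol or less; where the gap is called in electronic energy, in 67 pairs, the order holds in the zero-point-corrected energy in 62, turns in none and is too close to call in 5; the count takes in this pair too. Where a further pair of the class comes in, the gap in electronic energy stands for the gap in the zero-point-corrected energy, give or take 0.2 kcal/mol in eight cases of ten; the barriers themselves move at least twice as far: 2.8 kcal/mol in the median against 0.1 kcal/mol; these numbers leave aside how near the harmonic treatment comes to the truth. Here the gap moves by 0.0 kcal/mol, which is within the allowance of 0.2 kcal/mol; the pair's order holds: the cyano member has the lower barrier in electronic energy and in the zero-point-corrected energy.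

How often such an estimate holds was counted on some computed cases of the class; for further cases it may hold less often.

Outside that comparison, on the same geometries, the more reliable ωB97M-V/def2-TZVP gives electronic barriers of 37.7 kcal/mol for the cyano member and 41.1 kcal/mol for the 1,3-dioxolan-2-yl member.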